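Drawn step, for my own notes: `CO[C:6]([CH:3]=[CH2:5])=[CH2:4].[CH2:9]=[S:1]>>CO[C:6]1=[CH:3][CH2:5][CH2:9][S:1][CH2:4]1`. Groups on or next to the reacting atoms: the methoxy group sits on C6, and C6 is bonded to C4 and C3. C4 is a methylene end. C5 is the other methylene end, bonded to C3. In the second molecule, C9 is a methylene carbon double-bonded to S1.

The step drawn here, read from left to right, is a hetero-Diels-Alder reaction of a diene with a thiocarbonyl compound.

Partner A is `[CH2:5]=[CH:3][C:6](=[CH2:4])OC`, which bears C3, C4, C5 and C6, and partner B is `[CH2:9]=[S:1]`, which bears S1 and C9.

Two bonds form, C5-C9 and C4-S1. C5-C3 drops to a single bond, C6-C4 drops to a single bond, and C9-S1 drops to a single bond. C3-C6 rises to a double bond. The product `COC1=CCCSC1` has a six-membered ring.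

Open questions from the drawing. C4 is attached to the methoxy-bearing carbon, and C5 sits one carbon away from it: does one new bond run ahead of the other? Which partner gives electrons? What does it cost to bend each partner into shape?

Now the transition state. The optimised structure has C5-C9 at 2.26 Å and C4-S1 at 2.53 Å at the transition state. For comparison, the finished ring has a C5-C9 distance of 1.54 Å at the product end of the path and a C4-S1 distance of 1.85 Å.

How far has each new bond come? A note on terms: by bond order is meant the Wiberg bond order in the IAO basis, by charge the IAO charge, at B3LYP-D3(BJ)/def2-SVP. At the transition state, C5-C9 and C4-S1 are about equally far along. In numbers, C5-C9 has covered 34% of the way to its product bond order at the transition state, and C4-S1 has covered 32% of the way to its product bond order. Where between the two ends of the path does that place the saddle point? This is an early transition state, and on average the two forming bonds stand at 33% of their change in bond order at the transition state.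

And the motion through the saddle point? The structure has a single imaginary frequency of 367i cm-1, and of the stretching of the two forming bonds in the imaginary mode, C5-C9 makes up 82%.

Next, the electrons. At this point partner A has given up 0.17 e of charge at the transition state, and partner B has taken up 0.17 e of charge at the transition state. On the orbital side, the gap from the HOMO of partner B to the LUMO of partner A at B3LYP-D3(BJ)/def2-SVP, 5.5 eV, is larger than the gap from the HOMO of partner A to the LUMO of partner B at B3LYP-D3(BJ)/def2-SVP, 3.5 eV.

How high is the climb? From here on, unless the sentence names something else, read every energy as electronic energy at ωB97M-V/def2-TZVP on geometries from B3LYP-D3(BJ)/def2-SVP in the gas phase and every barrier as measured from the separated molecules. The calculation gives an 8.8 kcal/mol barrier in electronic energy above the separated molecules at ωB97M-V/def2-TZVP//B3LYP-D3(BJ)/def2-SVP in the gas phase.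

Back to the cost of bending the partners: the electronic distortion energy of partner A at B3LYP-D3(BJ)/def2-SVP in the gas phase, 13.6 kcal/mol, is larger than that of partner B, 4.3 kcal/mol. For the full balance, the 13.6 kcal/mol of electronic energy to distort partner A, the 4.3 kcal/mol of electronic energy to distort partner B and the electronic interaction energy of -15.5 kcal/mol between them add up to the barrier of 2.4 kcal/mol in electronic energy above the separated molecules at B3LYP-D3(BJ)/def2-SVP in the gas phase.

Where does the step end? It closes with a reaction energy that comes to -47.4 kcal/mol in electronic energy between the separate, relaxed molecules of the two sides at ωB97M-V/def2-TZVP//B3LYP-D3(BJ)/def2-SVP in the gas phase.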